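Bonds that change in `CC(C)(C)[CH:7]=[C:6]=O.CC(C)[CH:2]=[O:3]>>CC(C)[C@@H:2]1[C@H:7](C(C)(C)C)[C:6](=O)[O:3]1`: C7-C2 forms, C6-O3 forms, C7-C6 drops to a single bond and C2-O3 drops to a single bond. As drawn, from left to right, this step is a [2+2] cycloaddition of a ketene with a carbonyl compound to a beta-lactone. The drawn product `CC(C)[C@H:2]1[O:3][C:6](=O)[C@H:7]1C(C)(C)C` has a four-membered ring with one ring oxygen, and the carbonyl oxygen outside the ring stays on C6. The tert-butyl group stands on C7 and the isopropyl group stands on C2.

That settles the structures. What I keep mixing up is the number, since one saddle point can be quoted as several barriers. So what do I mean when I write "the barrier"? How high is it in bare electronic energy? Where does it land once the thermal terms come in? How far does it move when the level changes on the same geometries? And where does the step end up?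

Convention for these notes: the level is ωB97M-V/def2-TZVP//B3LYP-D3(BJ)/def2-SVP in the gas phase and the energies are given in electronic energy, unless something else is named; a barrier is counted from the separated molecules. Taken that way, the step has a 23.1 kcal/mol barrier in electronic energy above the separated molecules at ωB97M-V/def2-TZVP//B3LYP-D3(BJ)/def2-SVP in the gas phase. Everything below starts from that one saddle point and those two separated molecules, so now I walk through the kinds of energy one at a time.

With zero-point energy included, the step carries a 24.7 kcal/mol barrier in electronic energy with zero-point energy above the separated molecules at ωB97M-V/def2-TZVP//B3LYP-D3(BJ)/def2-SVP in the gas phase. In enthalpy, the calculation has a 24.1 kcal/mol barrier in enthalpy above the separated molecules at ωB97M-V/def2-TZVP//B3LYP-D3(BJ)/def2-SVP in the gas phase.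

The free energy of activation is the difference in Gibbs free energy between the transition state and the separated reactants at a given temperature and standard state, the quantity that goes into a rate expression. The plain harmonic version comes to a 37.9 kcal/mol barrier in free energy (harmonic, 1 atm) above the separated molecules at ωB97M-V/def2-TZVP//B3LYP-D3(BJ)/def2-SVP in the gas phase. With the low modes treated after Grimme, the step has a 38.4 kcal/mol barrier in free energy (low modes after Grimme, 1 atm) above the separated molecules at ωB97M-V/def2-TZVP//B3LYP-D3(BJ)/def2-SVP in the gas phase. The standard state is the final switch to keep track of. Harmonic again, the molar standard state gives a 36.0 kcal/mol barrier in free energy (harmonic, 1 M) above the separated molecules at ωB97M-V/def2-TZVP//B3LYP-D3(BJ)/def2-SVP in the gas phase. The low-mode version on that same footing gives a 36.5 kcal/mol barrier in free energy (low modes after Grimme, 1 M) above the separated molecules at ωB97M-V/def2-TZVP//B3LYP-D3(BJ)/def2-SVP in the gas phase.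

Now freeze the geometries and change only the method for the energy. Across the levels, the barrier in electronic energy above the separated molecules in the gas phase, always with the saddle point and the minima on both sides as optimised at B3LYP-D3(BJ)/def2-SVP, comes to 19.7 kcal/mol at B3LYP-D3(BJ)/def2-SVP, 17.8 kcal/mol at B3LYP-D3(BJ)/6-31G(d), 21.3 kcal/mol at M06-2X/6-31G(d) and 23.1 kcal/mol at ωB97M-V/def2-TZVP. Going from B3LYP-D3(BJ)/def2-SVP to B3LYP-D3(BJ)/6-31G(d)//B3LYP-D3(BJ)/def2-SVP, in electronic energy in the gas phase, lowers the barrier, counted from the separated molecules, by 1.9 kcal/mol. Going from B3LYP-D3(BJ)/def2-SVP to M06-2X/6-31G(d)//B3LYP-D3(BJ)/def2-SVP, in electronic energy in the gas phase, raises the barrier, counted from the separated molecules, by 1.6 kcal/mol.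

Finally, where the step leads. The step has a reaction energy of -26.1 kcal/mol in electronic energy between the minima at the two ends of the path at ωB97M-V/def2-TZVP//B3LYP-D3(BJ)/def2-SVP in the gas phase. The same step shows a reaction energy of -24.2 kcal/mol in electronic energy between the minima at the two ends of the path at B3LYP-D3(BJ)/def2-SVP in the gas phase.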